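Let us begin with what the forecaster could see: the structures, the bonds that change, the level, the medium and what was asked. It saw no number of the calculation.

We write the step on the board as `C[S@+:8]([CH-:6]c1ccco1)[C:1](C)(C)[CH3:4]>>C[S:8][CH2:6]c1ccco1.C[C:1](C)=[CH2:4]`.

As drawn, from left to right, this step is an alpha',beta elimination of a free sulfonium ylide over five centres, the ylide carbon taking the beta hydrogen, giving an alkene and a sulfide.

Let us read the left side. S8 carries a positive formal charge and three carbons: a methyl group, the ylide carbon C6 with its furyl ring, and C1, the central carbon of a tert-butyl group. C6 carries the negative formal charge. C4 is one methyl carbon of that tert-butyl group, and H4 is one of its hydrogens. On the right stand the neutral sulfide `C[S:8][CH2:6]c1ccco1` and the alkene `[CH2:4]=[C:1](C)C`. So H4-C6 forms, H4-C4 breaks, C1-S8 breaks, and C4-C1 rises to a double bond.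

The forecaster reasoned that C6 would act as an internal base and take H4 while C1-S8 would break. It reasoned that the furyl ring would spread the ylide charge and make C6 a softer base, which would push the barrier up. The forecaster thought that C1-S8 would already be long and weak and that the tert-butyl group would depart readily. The forecaster inferred a barrier from the balance of these two effects. The forecaster concluded that the transition state would be central, because the step should be exothermic yet should need considerable bond reorganization in a cyclic array. The forecaster pictured C1-S8 stretched well beyond its normal length and H4 between C4 and C6, and it guessed a length for C1-S8 and for H4-C6.

Now we turn to the climb. What follows is electronic energy at ωB97M-V/def2-TZVP on geometries from B3LYP-D3(BJ)/def2-SVP in the gas phase, with each barrier counted from the minimum at the reactant end of the path, wherever nothing else is named. The calculation gives a barrier of 21.9 kcal/mol at ωB97M-V/def2-TZVP//B3LYP-D3(BJ)/def2-SVP in the gas phase, in electronic energy, above the minimum at the reactant end of the path. The blind forecast of 24.0 kcal/mol for the barrier in electronic energy above the minimum at the reactant end of the path at ωB97M-V/def2-TZVP//B3LYP-D3(BJ)/def2-SVP in the gas phase came out 2.1 kcal/mol too high. The step as a whole comes with a -27.8 kcal/mol reaction energy at ωB97M-V/def2-TZVP//B3LYP-D3(BJ)/def2-SVP in the gas phase, in electronic energy, between the minima at the two ends of the path.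

We take the bond to sulfur next, where the optimised structures have C1-S8 measuring 1.96 Å at the reactant end of the path and C1-S8 measuring 2.54 Å at the transition state. The forecast of 2.45 Å for C1-S8 came out 0.09 Å too short, which counts as a hit.

Now for H4, where the path holds H4-C4 measuring 1.10 Å at the reactant end of the path and H4-C6 measuring 1.10 Å at the product end of the path. Between its two carbons at the saddle point, H4-C6 at the transition state, 1.71 Å, is longer than H4-C4, 1.21 Å. The blind forecast of 1.40 Å for H4-C6 at the transition state came out 0.31 Å too short.

The same saddle point carries an angle H4-C4-C1-S8 of 5° at the transition state.

How far has each bond come, and where has the charge gone? By bond order is meant the Wiberg bond order in the IAO basis, by charge the IAO charge, at B3LYP-D3(BJ)/def2-SVP. At sulfur we read S8 with a charge of 0.70 e at the reactant end of the path and S8 with a charge of 0.36 e at the transition state. At the ylide carbon we read C6 with a charge of -0.60 e at the reactant end of the path and C6 with a charge of -0.44 e at the transition state. The saddle point has a bond order of 0.24 for H4-C6 and a bond order of 0.70 for H4-C4. Beside these stand a bond order of 0.30 for C1-S8 and a bond order of 1.24 for C4-C1. C1-S8 has covered 57% of the way to its product bond order. H4-C6 has covered 24% of the way to its product bond order, and H4-C4 has covered 27% of the way to its product bond order. The three forming and breaking bonds have made 36% of their change in bond order on average, and the calculation adds a synchronicity of 0.71 at the transition state. The blind forecast that the transition state would be central does not hold: the saddle point is early.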